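`Clc1ccccc1[N+:3]#[C-:10].Cl[c:6]1[n:1][n:9][c:11](Cl)[n:2][n:7]1`

Each of the two ring carbons C6 and C11 of the tetrazine carries a chlorine atom and has two ring nitrogens as neighbours, while C10, the terminal carbon of the isocyanide, is bound only to N3, which bears a phenyl ring with a chlorine atom beside the point of attachment. The reaction as drawn is `Clc1ccccc1[N+:3]#[C-:10].Cl[c:6]1[n:1][n:9][c:11](Cl)[n:2][n:7]1>>Clc1ccccc1[N:3]=[C:10]1[C@@:6]2(Cl)[N:1]=[N:9][C@:11]1(Cl)[N:2]=[N:7]2`. As drawn, from left to right, this step is a [4+1] cycloaddition of an isocyanide to a 1,2,4,5-tetrazine. Partner A is `[C-:10]#[N+:3]c1ccccc1Cl`, which bears N3 and C10, and partner B is `Cl[c:6]1[n:1][n:9][c:11](Cl)[n:2][n:7]1`, which bears N1, N2, C6, N7, N9 and C11.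

The drawing fixes the bookkeeping. Two bonds form, C10-C6 and C10-C11, so C10 ends up as a bridge between the two ring carbons, and each of these keeps its chlorine atom. In the ring, C6-N1, C6-N7, C11-N2 and C11-N9 each drop to a single bond, and N9-N1 and N7-N2 each rise to a double bond. Outside the ring, C10-N3 drops to a double bond.

The forecaster reasoned that the four ring nitrogens and two chlorine atoms would pull density from C6 and C11, and it expected the lone pair of C10 to attack there. The forecaster judged that the new bicycle would be costly to build, and it concluded that the step would not be strongly downhill. A reachable barrier was expected on those grounds. The forecaster argued that C10 would have to bend at N3 as it rehybridised, and that the aryl group would then sit differently toward the two ring carbons. The lone pair should engage one carbon first, while the second bond would trail behind a poorly aligned empty orbital on C10. C10-C11 was expected to be the leading bond, with C10-C6 clearly longer and less developed.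

Now the transition state. The optimised structure has lengths of 2.00 Å for C10-C6 and 2.10 Å for C10-C11 at the transition state. The forecast of 2.45 Å for C10-C6 turned out 0.45 Å too long. As for the other forming bond, the forecast of 2.05 Å for C10-C11 turned out 0.05 Å too short, which counts as a hit. How far has each bond come? By bond order is meant the Wiberg bond order in the IAO basis, by charge the IAO charge, at B3LYP-D3(BJ)/def2-SVP. The structure carries a C10-C6 bond order of 0.39 at the transition state and a C10-C11 bond order of 0.33. In terms of progress, C10-C6 stands at 46% of its change in bond order, and C10-C11 stands at 39% of its change in bond order. The blind forecast that C10-C11 would be further along than C10-C6 at the transition state is one that the numbers lean against: they put C10-C6 ahead, though not by enough on every measure for a firm call. The ring takes part in the same step, with an N9-N1 bond order of 1.59 at the transition state and a C6-N1 bond order of 1.19. The two forming bonds have made 42% of their change in bond order on average, and the transition state is central.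

How high is the climb to this point? Energies are given in electronic energy at ωB97M-V/def2-TZVP//B3LYP-D3(BJ)/def2-SVP in the gas phase and a barrier is counted from the separated molecules, unless something else is named. The calculation arrives at a barrier of 13.9 kcal/mol above the separated molecules, in electronic energy at ωB97M-V/def2-TZVP//B3LYP-D3(BJ)/def2-SVP in the gas phase. The blind forecast of 23.0 kcal/mol for the barrier in electronic energy above the separated molecules at ωB97M-V/def2-TZVP//B3LYP-D3(BJ)/def2-SVP in the gas phase turned out 9.1 kcal/mol too high. What does it cost to bend each partner into shape? The electronic distortion energy of partner B at B3LYP-D3(BJ)/def2-SVP in the gas phase, 30.1 kcal/mol, is larger than that of partner A, 0.1 kcal/mol. The 0.1 kcal/mol of electronic energy to distort partner A, the 30.1 kcal/mol of electronic energy to distort partner B and the electronic interaction energy of -20.8 kcal/mol between them add up to the barrier of 9.4 kcal/mol in electronic energy above the separated molecules at B3LYP-D3(BJ)/def2-SVP in the gas phase. Where does the step end? The two sides are separated by a -7.7 kcal/mol reaction energy between the separate, relaxed molecules of the two sides, in electronic energy at ωB97M-V/def2-TZVP//B3LYP-D3(BJ)/def2-SVP in the gas phase.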